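In `Cl[C:6]1=[CH:9]C[CH:1]=[CH:5]1` a chlorine sits on C6, which is bonded to the diene terminus C9, and a methylene carbon links C9 to the other terminus, C1. In `C/[N:4]=[CH:2]/c1cc(F)cc(F)c1` a methyl group sits on N4 and a difluorophenyl ring on C2. The whole step is drawn as `Cl[C:6]1=[CH:9]C[CH:1]=[CH:5]1.C/[N:4]=[CH:2]/c1cc(F)cc(F)c1>>C[N:4]1[C@@H:1]2C[C@@H:9]([C:6](Cl)=[CH:5]2)[C@H:2]1c1cc(F)cc(F)c1`.

As drawn, from left to right, this step is a hetero-Diels-Alder reaction of a diene with a heterodienophile.

Two bonds form, C9-C2 and C1-N4; C2-N4 drops to a single bond, as do C9-C6 and C5-C1, and C6-C5 rises to a double bond. The transition state is endo, and its reacting atoms form a ring of six atoms.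

The forecaster reasoned that the neutral imine would be a weak partner, with no proton or metal to activate it. The two fluorines were expected to help only a little, and the chlorine should change the picture little. The five-membered ring should ease the climb against an open-chain diene, but the forecaster judged that the weak imine would outweigh that gain. Two pi bonds would give way to two sigma bonds, and the forecaster expected a clearly downhill step. The new bicycle and the lost conjugation of the imine with the aryl ring should leave it less downhill than an all-carbon cycloaddition.

Energies now enter, and unless the sentence names something else, read every energy as electronic energy at ωB97M-V/def2-TZVP on geometries from B3LYP-D3(BJ)/def2-SVP in the gas phase and every barrier as measured from the separated molecules. The calculation gives the step a barrier of 23.7 kcal/mol in electronic energy above the separated molecules at ωB97M-V/def2-TZVP//B3LYP-D3(BJ)/def2-SVP in the gas phase.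

The blind forecast of 25.0 kcal/mol for the barrier in electronic energy above the separated molecules at ωB97M-V/def2-TZVP//B3LYP-D3(BJ)/def2-SVP in the gas phase turned out 1.3 kcal/mol too high, which counts as a hit.

The geometries can stay as they are while the energy evaluation changes. With the saddle point and the minima on both sides kept as optimised at B3LYP-D3(BJ)/def2-SVP, the barrier in electronic energy above the separated molecules in the gas phase comes to 17.6 kcal/mol at B3LYP-D3(BJ)/def2-SVP, 33.1 kcal/mol at B3LYP/6-31G(d), 23.7 kcal/mol at M06-2X/def2-TZVP, 24.0 kcal/mol at ωB97X-D/6-311+G(d,p) and 23.7 kcal/mol at ωB97M-V/def2-TZVP.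

The same comparison can also be put as a shift from the level of the geometries. With B3LYP-D3(BJ)/def2-SVP as the reference, B3LYP/6-31G(d)//B3LYP-D3(BJ)/def2-SVP gives a barrier, counted from the separated molecules, that is 15.5 kcal/mol higher, in electronic energy in the gas phase. Next, with B3LYP-D3(BJ)/def2-SVP as the reference, M06-2X/def2-TZVP//B3LYP-D3(BJ)/def2-SVP gives a barrier, counted from the separated molecules, that is 6.1 kcal/mol higher, in electronic energy in the gas phase. Last, with B3LYP-D3(BJ)/def2-SVP as the reference, ωB97X-D/6-311+G(d,p)//B3LYP-D3(BJ)/def2-SVP gives a barrier, counted from the separated molecules, that is 6.4 kcal/mol higher, in electronic energy in the gas phase.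

Where the step leads is the remaining question. The step has a -16.7 kcal/mol reaction energy in electronic energy between the separate, relaxed molecules of the two sides at ωB97M-V/def2-TZVP//B3LYP-D3(BJ)/def2-SVP in the gas phase.

The blind forecast of -21.0 kcal/mol for the reaction energy in electronic energy between the separate, relaxed molecules of the two sides at ωB97M-V/def2-TZVP//B3LYP-D3(BJ)/def2-SVP in the gas phase turned out 4.3 kcal/mol too low.

The path has a -10.8 kcal/mol reaction energy in electronic energy between the minima at the two ends of the path at ωB97M-V/def2-TZVP//B3LYP-D3(BJ)/def2-SVP in the gas phase. It also has a -6.5 kcal/mol reaction energy in electronic energy between the minima at the two ends of the path at B3LYP-D3(BJ)/def2-SVP in the gas phase.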